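The question is which bonds change in the step `[O:3]=[CH2:2].C=[C:5](N)[NH:8]C(=O)O>>C=[C:5](N)[O:3][CH2:2][NH:8]C(=O)O`, and how far and which way its barrier is corrected. Formaldehyde has a methylene carbon, C2, joined by a double bond to O3; C2 bears two hydrogens and O3 bears nothing further. The other molecule is a carbamic acid with an alkene carbon on its nitrogen: N8 bears one hydrogen, a carboxyl group and C5. C5 in turn bears an amino group and a methylene end joined to it by a double bond. The steps classed with this one are steps that start from two molecules, taken from a public data set and computed anew; they share one pattern of bonds with it: a carbon-nitrogen bond forms, a carbon-oxygen bond forms, a carbon-nitrogen bond breaks and a carbon-oxygen double bond becomes a single bond. The class takes in which changing bonds share an atom and leaves out all else in a structure; in size the members go up to 10 non-hydrogen atoms. N8-C5 is the single bond that joins the carbamic acid nitrogen to the alkene carbon, and it breaks. C2-N8 forms between the formaldehyde carbon and that nitrogen. C5-O3 forms between the alkene carbon and the formaldehyde oxygen. C2-O3 drops to a single bond. At the saddle point C2, O3, C5 and N8 form a ring of four atoms. In the product O3 is an ether oxygen between C5 and C2, and C2 is a methylene group linking O3 to N8. Both barriers count from the separated molecules, at B3LYP-D3(BJ)/def2-SVP, with geometries and harmonic frequencies of that level, as ideal gases at 298.15 K and 1 atm each; in this class two molecules meet at the saddle point. The Gibbs free energy of activation is the electronic barrier plus the changes in zero-point energy and thermal enthalpy, plus the entropy term, which is minus the temperature times the change in entropy. This step's barrier: 55.4 kcal/mol in electronic energy, 68.2 kcal/mol in free energy; the correction is +12.8 kcal/mol. Two molecules become one unit at the saddle point, so free motion turns into vibration: the entropy term alone comes to +12.3 kcal/mol. Among 120 steps of this class the correction runs from +11.8 kcal/mol to +15.4 kcal/mol in four cases of five, with +14.0 kcal/mol as its median; the step told here lies inside that range. On a further step of the class add 14.0 kcal/mol to the electronic barrier and keep a margin of 2.2 kcal/mol: that held in at least four of five counted steps. For this step the sum is 69.4 kcal/mol, the computed barrier 68.2 kcal/mol: a gap of 1.2 kcal/mol, inside the margin.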